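Student: How high is the barrier for this azide and this alkyne, and which of the many numbers do I quote?

Tutor: Let us begin with the drawing, `C=CC[N:1]=[N+:4]=[N-:5].FC(F)(F)OC[C:6]#[CH:7]>>C=CC[n:1]1[n:4][n:5][c:6](COC(F)(F)F)[cH:7]1`. N1 is the azide nitrogen that carries the allyl group, and N5 is the free far end of the azide. C7 is the terminal alkyne carbon with its hydrogen, and C6 carries the methylene group with the trifluoromethoxy group behind it. Two new bonds form, N1-C7 and N5-C6. The product therefore carries a ring of five atoms.

As drawn, from left to right, this step is a 1,3-dipolar cycloaddition of an azide to an alkyne.

The forecaster judged that neither partner was strongly activated. It reasoned that the allyl group and the insulated trifluoromethoxy group would do little to the reacting atoms. It expected the cost of the barrier to lie in bending the azide and the alkyne while both bonds formed in one transition state. The forecaster reasoned that two pi bonds would be traded for two sigma bonds and that a triazole ring would appear, which should make the step strongly exothermic.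

What follows is electronic energy at ωB97M-V/def2-TZVP on geometries from B3LYP-D3(BJ)/def2-SVP in the gas phase, with each barrier counted from the separated molecules, wherever nothing else is named. The saddle point of the step comes out at a 16.8 kcal/mol barrier at ωB97M-V/def2-TZVP//B3LYP-D3(BJ)/def2-SVP in the gas phase, in electronic energy, above the separated molecules. The blind forecast of 24.0 kcal/mol for the barrier in electronic energy above the separated molecules at ωB97M-V/def2-TZVP//B3LYP-D3(BJ)/def2-SVP in the gas phase proved 7.2 kcal/mol too high.

The next kind of energy brings a 17.4 kcal/mol barrier at ωB97M-V/def2-TZVP//B3LYP-D3(BJ)/def2-SVP in the gas phase, in electronic energy with zero-point energy, above the separated molecules. Enthalpy is the kind after that, with a 17.1 kcal/mol barrier at ωB97M-V/def2-TZVP//B3LYP-D3(BJ)/def2-SVP in the gas phase, in enthalpy, above the separated molecules. Harmonic free energy comes next, at a 29.5 kcal/mol barrier at ωB97M-V/def2-TZVP//B3LYP-D3(BJ)/def2-SVP in the gas phase, in free energy (harmonic, 1 atm), above the separated molecules. The treatment of the low modes then gives a 30.7 kcal/mol barrier at ωB97M-V/def2-TZVP//B3LYP-D3(BJ)/def2-SVP in the gas phase, in free energy (low modes after Grimme, 1 atm), above the separated molecules.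

The standard state for the free energy of dissolved molecules is a molar reference concentration in place of a reference pressure. On that footing the harmonic treatment gives a 27.6 kcal/mol barrier at ωB97M-V/def2-TZVP//B3LYP-D3(BJ)/def2-SVP in the gas phase, in free energy (harmonic, 1 M), above the separated molecules. The low-mode treatment gives a 28.8 kcal/mol barrier at ωB97M-V/def2-TZVP//B3LYP-D3(BJ)/def2-SVP in the gas phase, in free energy (low modes after Grimme, 1 M), above the separated molecules.

Your second question is where the count begins. So far every barrier stood over the separated molecules. A second starting point brings a 20.4 kcal/mol barrier at ωB97M-V/def2-TZVP//B3LYP-D3(BJ)/def2-SVP in the gas phase, in electronic energy, above the complex of the two partners. The matching free energy comes to a 22.1 kcal/mol barrier at ωB97M-V/def2-TZVP//B3LYP-D3(BJ)/def2-SVP in the gas phase, in free energy (low modes after Grimme, 1 M), above the complex of the two partners.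

Where does the step lead? The path shows a -74.6 kcal/mol reaction energy at ωB97M-V/def2-TZVP//B3LYP-D3(BJ)/def2-SVP in the gas phase, in electronic energy, between the minima at the two ends of the path. The geometry method gives a -73.2 kcal/mol reaction energy at B3LYP-D3(BJ)/def2-SVP in the gas phase, in electronic energy, between the minima at the two ends of the path. The separate molecules show a -78.2 kcal/mol reaction energy at ωB97M-V/def2-TZVP//B3LYP-D3(BJ)/def2-SVP in the gas phase, in electronic energy, between the separate, relaxed molecules of the two sides. The blind forecast of -62.0 kcal/mol for the reaction energy in electronic energy between the separate, relaxed molecules of the two sides at ωB97M-V/def2-TZVP//B3LYP-D3(BJ)/def2-SVP in the gas phase proved 16.2 kcal/mol too high.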